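`N#C[N:1]([CH3:9])[CH2:3][O:6]N`

The bonds to be made and broken run between the labelled atoms C9, O6, C3 and N1 of `N#C[N:1]([CH3:9])[CH2:3][O:6]N>>N[O:6][CH3:9].N#C[N:1]=[CH2:3]`. In this step, as in every member of its class, a carbon-oxygen bond forms, a carbon-nitrogen bond breaks, a carbon-oxygen bond breaks and a carbon-nitrogen single bond becomes a double bond; the members are steps that start from one molecule, all from two public data sets and recomputed here. The sorting looks at the changing bonds and at which of them share an atom, at nothing beyond in the molecule; the members hold up to 10 non-hydrogen atoms. The reactant is an open chain, and no atom in it carries a formal charge. Its nitrogen N1 bears three groups: the methyl carbon C9, a cyano group attached through its carbon, and the methylene carbon C3. C3 has two hydrogens and links N1 to the oxygen O6. O6 has two neighbours, C3 and the nitrogen of a terminal amino group. C9-O6 is the new bond, and it joins the methyl carbon to that oxygen. C9-N1 breaks, which takes the methyl group off N1. O6-C3 breaks as well, and this cuts the chain between the methylene carbon and the oxygen. C3-N1 rises to a double bond. At the saddle point the reacting atoms form a ring of four atoms, in the order C9, N1, C3, O6. The new bond to oxygen gives `[CH3:9][O:6]N`, in which O6 bears C9 and the amino group. The new double bond gives `[CH2:3]=[N:1]C#N`, in which N1 bears C3 and the cyano group and C3 is a terminal methylene. Both barriers count from the minimum at the reactant end of the path, at B3LYP-D3(BJ)/def2-SVP, with geometries and harmonic frequencies of that level, as an ideal gas at 298.15 K and 1 atm; in this class one molecule passes through the saddle point. The Gibbs free energy of activation is the electronic barrier plus the changes in zero-point energy and thermal enthalpy, plus the entropy term, which is minus the temperature times the change in entropy. This step has an electronic barrier of 72.1 kcal/mol; in free energy it stands at 69.7 kcal/mol: a correction of -2.4 kcal/mol. 134 steps counted for the class: a median correction of -2.9 kcal/mol, four in five between -4.4 kcal/mol and -1.5 kcal/mol; this step's correction lies inside that range. On a further step of the class take 2.9 kcal/mol off the electronic barrier and keep a margin of 1.5 kcal/mol: that held in at least four of five counted steps. Here: 72.1 kcal/mol less 2.9 kcal/mol leaves 69.2 kcal/mol, against 69.7 kcal/mol computed: 0.5 kcal/mol apart, inside the margin.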